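Student: Can you walk me through what happens when this azide meets this alkyne, from one end of the path to the other?

Tutor: Gladly. Let us begin at the reactant end, with the two molecules as drawn. The whole change is this: `COC(=O)[N:3]=[N+:8]=[N-:1].c1cc(C[C:9]#[CH:5])co1>>COC(=O)[n:3]1[n:8][n:1][c:9](Cc2ccoc2)[cH:5]1`. As drawn, from left to right, this step is a 1,3-dipolar cycloaddition of an azide to an alkyne.

Take the azide. Its chain of three nitrogens runs N3, N8, N1. N3 carries the methoxycarbonyl group and is doubly bonded to N8. N8 has a formal positive charge, and it is doubly bonded in turn to N1, which has a formal negative charge. Now the alkyne. C5 is its terminal carbon and bears the one hydrogen. C9 is the inner carbon, and it bears a methylene group that leads on to the furan ring. C5-C9 is drawn as a triple bond.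

Now compare the product side. Two bonds form, N3-C5 and N1-C9. N3 keeps the methoxycarbonyl group, C9 keeps the methylene group and C5 keeps its hydrogen, so a ring closes through N3, N8, N1, C9 and C5. Notice which atoms pair up: the nitrogen with the methoxycarbonyl group meets the terminal carbon, and the terminal nitrogen N1 meets the inner carbon C9.

We need two conventions for the numbers. Unless something else is named, an energy here is an electronic energy at B3LYP-D3(BJ)/def2-SVP in the gas phase, and a barrier is counted from the complex of the two partners. As for the bonds, the bond orders are of Wiberg's kind, in the IAO basis.

Keep your eye on the two pairs of atoms, N3 with C5 and N1 with C9. Once 2% of the stretch of the path in which the bonds change lies behind, the electronic energy at B3LYP-D3(BJ)/def2-SVP in the gas phase has come to 17.4 kcal/mol above the complex of the two partners; N3-C5 measures 2.45 Å (bond order 0.07), N1-C9 measures 2.58 Å (0.07).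

Along the way to N3-C5 and N1-C9, where does the transition state lie? The transition state lies at 33% of the stretch of the path in which the bonds change.

And how high is the barrier to closing N3-C5 and N1-C9? The climb comes out as a 22.5 kcal/mol barrier at B3LYP-D3(BJ)/def2-SVP in the gas phase, in electronic energy, above the complex of the two partners. A second level gives a 26.4 kcal/mol barrier at ωB97M-V/def2-TZVP//B3LYP-D3(BJ)/def2-SVP in the gas phase, in electronic energy, above the complex of the two partners.

How far have the bond changes around N3, N8, N1, C9 and C5 come at that transition state? Judged by how far the bond changes have come at the transition state, 23% on average (under 40% early, over 60% late), the transition state is early; the per cent of the stretch says where it lies on the way, which is another measure. Along the path the bonds change in one stage.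

Now return to the same pairs, N3 with C5 and N1 with C9. Once 98% of the stretch of the path in which the bonds change lies behind, the electronic energy at B3LYP-D3(BJ)/def2-SVP in the gas phase has come to 34.5 kcal/mol below the complex of the two partners; N3-C5 measures 1.51 Å (bond order 1.10), N1-C9 measures 1.41 Å (1.20). From the point at 98% of that stretch the energy has 25.2 kcal/mol yet to fall to the minimum at the product end of the path. The calculation gives a -59.7 kcal/mol reaction energy at B3LYP-D3(BJ)/def2-SVP in the gas phase, in electronic energy, between the minima at the two ends of the path.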